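In `C[C@@:3](c1ccccn1)([CH2:6][CH:7]=[CH2:9])[CH:8]=[CH2:4]>>C/[C:3](c1ccccn1)=[CH:8]\[CH2:4][CH2:9][CH:7]=[CH2:6]` one bond has to be made, C9-C4, and one has to be broken, C6-C3. Both belong to one open chain of six carbons in the reactant, read in the order C9, C7, C6, C3, C8, C4. The chain has a double bond at each end, and the bond to be broken is its middle one. Joining the ends of such a chain and cutting its middle is a Cope rearrangement. Each carbon has to keep its four bonds, so the double bonds cannot stay where they are. C9-C7 drops to a single bond and C8-C4 drops to a single bond. C7-C6 rises to a double bond and C3-C8 rises to a double bond. The product chain then runs C3, C8, C4, C9, C7, C6, again with a double bond at each end.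

The substituents all stand on C3. In the reactant it bears a methyl group and a pyridine ring, joined through the ring carbon next to the nitrogen, as well as C6 and C8, and it is a stereocentre. In the product it bears the methyl group, the pyridine ring and a double bond to C8, so the stereocentre is gone. The product is drawn with a defined geometry at that double bond: the methyl group shares a side with C4, and the pyridine ring shares a side with the hydrogen on C8. The other chain carbons carry hydrogens alone. C6 starts as a methylene inside the chain and ends as a methylene end, while C4 and C9 start as methylene ends and finish as neighbouring methylenes inside the chain. At the saddle point the reacting atoms form a ring of six atoms, in the shape of a chair. How high is the barrier to that chair?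

Energies are electronic, at B3LYP-D3(BJ)/def2-SVP; the barrier is counted from the minimum at the reactant end of the path; each number in a solvent rests on single points at the gas-phase geometries and is set against the gas phase; 0.5 kcal/mol or less counts as about the same. The calculation gives this rearrangement a barrier of 26.0 kcal/mol in the gas phase. For acetonitrile, the conductor-like model raises the barrier by 0.3 kcal/mol; SMD leaves it unchanged to the tenth of a kcal/mol: both count as about the same as in the gas phase. For toluene, the conductor-like model raises the barrier by 0.2 kcal/mol; SMD lowers it by 0.3 kcal/mol: both count as about the same as in the gas phase. Acetonitrile and toluene leave the barrier about where the other does, 0.1 kcal/mol apart, both in the conductor-like model. By charge is meant the IAO charge. The labelled atoms are the six chain carbons C3, C4, C6, C7, C8 and C9 as drawn: C9-C4 forms, C6-C3 breaks, C7-C6 rises to a double bond, C3-C8 rises to a double bond, C9-C7 drops to a single bond and C8-C4 drops to a single bond. At the transition state the labelled atoms bear about as much charge, signs aside, as at the reactant end of the path. In every 100 steps computed alike whose labelled atoms bear about as much charge, signs aside, at the transition state, acetonitrile in the conductor-like model lowers the barrier in 48, raises it in 17 and leaves it about the same in 35: this step belongs to the 35 with about the same barrier; in SMD acetonitrile leaves this step's barrier about the same. On the same geometries the more reliable ωB97M-V/def2-TZVP gives this step a gas-phase barrier of 34.1 kcal/mol.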